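A: Three bonds have to change in `N#Cc1cc[c:9]([S@+:8]([CH2-:2])[CH2:5][CH3:7])cc1>>N#Cc1cc[c:9]([S:8][CH3:2])cc1.[CH2:5]=[CH2:7]`: H7-C2 forms, H7-C7 breaks and C5-S8 breaks.

B: Where do those atoms sit in the reactant?

A: C2 is the carbon with the formal negative charge. It is bonded to S8, which carries the formal positive charge. S8 also holds the benzene ring through C9, with the cyano group para to C9, and an ethyl group through C5. H7 sits on C7, the methyl end of that ethyl group.

B: So the hydrogen passes from C7 to C2, and C5 parts from sulfur. What stands on the right-hand side?

A: C2 ends as a methyl carbon on S8 in the sulfide `CSc1ccc(C#N)cc1`, and C5 and C7 remain joined in the alkene `C=C`. The step drawn here, read from left to right, is an alpha',beta elimination of a free sulfonium ylide over five centres, the ylide carbon taking the beta hydrogen, giving an alkene and a sulfide.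

B: Where do the structures come from?

A: The saddle point and the minima on both sides were optimised at B3LYP-D3(BJ)/def2-SVP, in the gas phase. Every other level here is a single point on those geometries.

B: Then two questions are open. How high is the saddle point above the reactant? And how far does that number differ from level to level?

A: Take the differences first. What follows is electronic energy at B3LYP-D3(BJ)/def2-SVP in the gas phase, with each barrier counted from the reactant at its lowest located minimum, wherever nothing else is named.

B: What does the change to PBE0-D3(BJ)/def2-TZVP do to the barrier?

A: In electronic energy in the gas phase, the change from B3LYP-D3(BJ)/def2-SVP to PBE0-D3(BJ)/def2-TZVP//B3LYP-D3(BJ)/def2-SVP raises the barrier, counted from the reactant at its lowest located minimum, by 4.9 kcal/mol.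

B: And the change to ωB97X-D/def2-SVP, which keeps the basis set of the geometry's level?

A: In electronic energy in the gas phase, the change from B3LYP-D3(BJ)/def2-SVP to ωB97X-D/def2-SVP//B3LYP-D3(BJ)/def2-SVP raises the barrier, counted from the reactant at its lowest located minimum, by 4.3 kcal/mol.

B: Now the barriers themselves, starting from the geometry's own level.

A: On the way to the saddle point the reactant has to clear a 12.3 kcal/mol barrier at B3LYP-D3(BJ)/def2-SVP in the gas phase, in electronic energy, above the reactant at its lowest located minimum. The first single point gives a 17.2 kcal/mol barrier at PBE0-D3(BJ)/def2-TZVP//B3LYP-D3(BJ)/def2-SVP in the gas phase, in electronic energy, above the reactant at its lowest located minimum. The second puts the climb at a 16.6 kcal/mol barrier at ωB97X-D/def2-SVP//B3LYP-D3(BJ)/def2-SVP in the gas phase, in electronic energy, above the reactant at its lowest located minimum. The third comes out with a 13.3 kcal/mol barrier at B3LYP/6-31G(d)//B3LYP-D3(BJ)/def2-SVP in the gas phase, in electronic energy, above the reactant at its lowest located minimum.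

B: What energy separates the two sides of the reaction?

A: From the geometry's own level the calculation yields a -30.9 kcal/mol reaction energy at B3LYP-D3(BJ)/def2-SVP in the gas phase, in electronic energy, between the separate, relaxed molecules of the two sides. The first single point carries a -23.3 kcal/mol reaction energy at PBE0-D3(BJ)/def2-TZVP//B3LYP-D3(BJ)/def2-SVP in the gas phase, in electronic energy, between the separate, relaxed molecules of the two sides. The second carries a -30.9 kcal/mol reaction energy at ωB97X-D/def2-SVP//B3LYP-D3(BJ)/def2-SVP in the gas phase, in electronic energy, between the separate, relaxed molecules of the two sides. The third stands at a -38.1 kcal/mol reaction energy at B3LYP/6-31G(d)//B3LYP-D3(BJ)/def2-SVP in the gas phase, in electronic energy, between the separate, relaxed molecules of the two sides.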